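Notes to self on one saddle point and the several numbers called its barrier. Start with the reactant, `COB(OC)[C@@H]1[C@@H](C)[C@H:7]2[C:9](=O)[O:6][C@@H:8]1[CH:5]=[CH:2]2`. C7 carries the ring carbonyl carbon C9 and is bonded to the carbon with the methyl group. C8 carries the ring oxygen O6 and is bonded to the carbon with the boron and its two methoxy groups. C2 and C5 are the alkene carbons, C2 bonded to C7 and C5 bonded to C8.

The whole step as drawn is `COB(OC)[C@@H]1[C@@H](C)[C@H:7]2[C:9](=O)[O:6][C@@H:8]1[CH:5]=[CH:2]2>>O=[C:9]=[O:6].COB(OC)[C@@H]1[C@@H](C)[CH:7]=[CH:2][CH:5]=[CH:8]1`. As drawn, from left to right, this step is a retro-Diels-Alder loss of carbon dioxide from the bicyclic adduct of a 2-pyrone and an alkene. Reading the two sides against each other, C7-C9 breaks and C8-O6 breaks. C7-C2 rises to a double bond, C5-C8 rises to a double bond, and C2-C5 drops to a single bond. O6-C9 rises to a double bond in the carbon dioxide that leaves.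

How high is the saddle point for all this? From which starting point is that height counted, and how far does the number move with the level of theory or a continuum medium?

For the record, energies are given in electronic energy at ωB97M-V/def2-TZVP//B3LYP-D3(BJ)/def2-SVP in the gas phase, unless something else is named, and a barrier is counted from the reactant at its lowest located minimum. On that footing the step has a barrier in electronic energy above the reactant at its lowest located minimum at ωB97M-V/def2-TZVP//B3LYP-D3(BJ)/def2-SVP in the gas phase that comes to 37.4 kcal/mol.

Where does the count begin? One molecule goes in, and the lowest minimum of that molecule is the zero just used. The minimum at the reactant end of the path is a starting point of its own, and from it the calculation has a barrier in electronic energy above the minimum at the reactant end of the path at ωB97M-V/def2-TZVP//B3LYP-D3(BJ)/def2-SVP in the gas phase that comes to 37.4 kcal/mol.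

Now keep the geometries and change the level. With the saddle point and the minima on both sides kept as optimised at B3LYP-D3(BJ)/def2-SVP, the barrier in electronic energy above the reactant at its lowest located minimum in the gas phase comes to 30.1 kcal/mol at B3LYP-D3(BJ)/def2-SVP, 29.8 kcal/mol at B3LYP/6-31G(d), 27.7 kcal/mol at B3LYP-D3(BJ)/def2-TZVP and 37.4 kcal/mol at ωB97M-V/def2-TZVP. Each shift is worth noting against the level of the geometry itself. For the first comparison, going from B3LYP-D3(BJ)/def2-SVP to B3LYP/6-31G(d)//B3LYP-D3(BJ)/def2-SVP, in electronic energy in the gas phase, moves the barrier, counted from the reactant at its lowest located minimum, by 0.3 kcal/mol, which counts as about the same. For the second, going from B3LYP-D3(BJ)/def2-SVP to B3LYP-D3(BJ)/def2-TZVP//B3LYP-D3(BJ)/def2-SVP, in electronic energy in the gas phase, lowers the barrier, counted from the reactant at its lowest located minimum, by 2.4 kcal/mol.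

Continuum solvent comes last, on the same saddle point. Starting with acetonitrile, going from the gas phase to a conductor-like polarizable continuum model of acetonitrile at B3LYP-D3(BJ)/def2-SVP, in electronic energy, lowers the barrier, counted from the reactant at its lowest located minimum, by 3.0 kcal/mol. With the other model, going from the gas phase to the SMD (solvation model based on density) continuum model of acetonitrile at B3LYP-D3(BJ)/def2-SVP, in electronic energy, lowers the barrier, counted from the reactant at its lowest located minimum, by 2.5 kcal/mol. Then toluene: going from the gas phase to a conductor-like polarizable continuum model of toluene at B3LYP-D3(BJ)/def2-SVP, in electronic energy, lowers the barrier, counted from the reactant at its lowest located minimum, by 1.5 kcal/mol. The remaining pairing completes the set: going from the gas phase to the SMD (solvation model based on density) continuum model of toluene at B3LYP-D3(BJ)/def2-SVP, in electronic energy, lowers the barrier, counted from the reactant at its lowest located minimum, by 1.2 kcal/mol.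

Where does the step lead? The step has a reaction energy of -3.7 kcal/mol in electronic energy between the minima at the two ends of the path at ωB97M-V/def2-TZVP//B3LYP-D3(BJ)/def2-SVP in the gas phase. The path shows a reaction energy of -6.9 kcal/mol in electronic energy between the minima at the two ends of the path at B3LYP-D3(BJ)/def2-SVP in the gas phase.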